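Take the reaction as drawn: `CC[S:3]([CH2:6][CH3:8])=[N:5]S(=O)(=O)C(F)(F)F>>[CH2:8]=[CH2:6].CC[S:3][NH:5]S(=O)(=O)C(F)(F)F`. What sits on the reacting atoms? S3 carries two ethyl groups, and C6 and C8 belong to one of them: C6 is the methylene carbon bound to S3, and C8 is the methyl carbon next to it, with H8 among its three hydrogens. N5 is drawn with a double bond to S3, and its other neighbour is the sulfur of a sulfonyl group, which carries a trifluoromethyl group.

The step drawn here, read from left to right, is a syn elimination of a sulfilimine over five centres, the nitrogen taking the beta hydrogen, giving an alkene and a sulfenamide.

Which bonds change? H8 passes from C8 to N5: the H8-C8 bond breaks and the H8-N5 bond forms. The C6-S3 bond breaks as well, and C8-C6 rises to a double bond. What do you have on the right? One product is ethene, made of C6 and C8, with two hydrogens on each. The other is the sulfenamide: S3 bears an ethyl group and is drawn with a single bond to N5, and N5 bears the former H8 and the sulfonyl group.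

No structure was relaxed in a solvent model: each such model acts on the gas-phase geometries as they are; one level serves throughout, B3LYP-D3(BJ)/def2-SVP, and the energies are electronic; the zero of every barrier is the reactant at its lowest located minimum. This step has a barrier of 24.6 kcal/mol in the gas phase and one of 28.3 kcal/mol in a conductor-like polarizable continuum model of acetonitrile, a shift of +3.7 kcal/mol with the change of medium. Among the steps counted for the class, 95 in all, the barrier shifts by a median of +3.5 kcal/mol, in eight of ten steps by +1.3 kcal/mol to +4.6 kcal/mol; this step, itself counted, lies within that span. Where a further step of this class comes in, the barrier in the conductor-like model of acetonitrile is estimated as the one in the gas phase plus 3.5 kcal/mol; the margin that goes with the estimate is 2.2 kcal/mol (so far does the span reach from its median); the margin tells how well the one medium's barrier can stand in for the other's, nothing on the continuum model's accuracy; at 2.2 kcal/mol the margin is over half of the median's 3.5 kcal/mol: the rule says which way the barrier shifts rather than how far. Taking this step as the case, 24.6 kcal/mol plus 3.5 kcal/mol is 28.1 kcal/mol; computed in the conductor-like model of acetonitrile, the barrier is 28.3 kcal/mol, and that leaves 0.2 kcal/mol, inside the margin; with nothing added the gap would be 3.7 kcal/mol. With the geometries unchanged, a better level, ωB97M-V/def2-TZVP, gives this step a gas-phase barrier of 36.5 kcal/mol.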